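Notes for later, starting from the groups on and next to the reacting atoms as drawn: `C[Se@:4](=[O:8])[CH2:2][CH2:9]c1cccc(F)c1>>C[Se:4][OH:8].Fc1cccc([CH:9]=[CH2:2])c1`. As drawn, from left to right, this step is a selenoxide syn elimination.

The reactant is a single neutral molecule. Se4 carries three groups: a methyl group, O8 as a doubly bonded oxygen, and the methylene carbon C2. The drawing gives Se4 a defined configuration. C2 is joined to Se4 on one side and to C9 on the other. C9 is a second methylene carbon, and it carries the aryl group, a phenyl ring with fluorine meta to the point where C9 is attached. One of the two hydrogens on C9 is named H9; the other has no label and appears in none of the changes. Counting along the chain, H9 and O8 are four bonds apart: H9 to C9, C9 to C2, C2 to Se4, Se4 to O8. Se4 and C9 are two bonds apart, through C2.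

Now the changes. One bond forms: H9-O8. Two bonds break: C9-H9 and C2-Se4. C9-C2 rises to a double bond, and Se4-O8 drops to a single bond. All five changes belong to the same step, and one molecule gives two. The methyl group, the fluorine and the phenyl ring appear in none of them.

New on the product side is a carbon-carbon double bond between C2 and C9: C9 bears the aryl group and one hydrogen, and C2 is a terminal methylene end. In the other product, O8 bears the former H9, its link to selenium is drawn single, and Se4 bears the methyl group and O8, with no configuration drawn.

Both barriers count from the reactant at its lowest located minimum, at B3LYP-D3(BJ)/def2-SVP, with geometries and harmonic frequencies of that level, as an ideal gas at 298.15 K and 1 atm; in this class one molecule passes through the saddle point. The Gibbs free energy of activation is the electronic barrier plus the changes in zero-point energy and thermal enthalpy, plus the entropy term, which is minus the temperature times the change in entropy. In electronic energy 18.3 kcal/mol, in free energy 14.3 kcal/mol: this reaction's correction comes to -4.0 kcal/mol. The entropy term alone comes to -0.1 kcal/mol: a single molecule keeps its translation and nearly all its rotation on the way to the saddle point. 69 reactions of the class are counted: their median correction is -3.6 kcal/mol, and four of five run from -4.3 kcal/mol to -3.0 kcal/mol; here it lies inside that range. What to try on a further reaction of the class: take off 3.6 kcal/mol, allow a margin of 0.7 kcal/mol; at least four cases in five stayed inside that. What the median correction gives here, 14.7 kcal/mol, misses the computed 14.3 kcal/mol by 0.4 kcal/mol: inside the margin.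

How often such an estimate holds was counted on some computed cases of the class; for further cases it may hold less often.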